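`C[C:9](/[CH:4]=[N:3]/c1ccc(-c2ccccn2)cc1)=[N+:7]=[N-:8]`

Notes to self on this one. The bond to make is N3-N8, and nothing is drawn as broken outright. Here is the reaction: `C[C:9](/[CH:4]=[N:3]/c1ccc(-c2ccccn2)cc1)=[N+:7]=[N-:8]>>C[c:9]1[cH:4][n:3](-c2ccc(-c3ccccn3)cc2)[n:8][n:7]1`

As drawn, from left to right, this step is a ring closure of an alpha-diazoimine to a 1,2,3-triazole.

Reading the left side: C9 carries the methyl group and the diazo unit, with N7 formally positive and N8 formally negative at its end. C9 is joined to C4, the CH carbon, and C4 is double-bonded to the imine nitrogen N3, which carries the aryl group with the pyridine ring on it. So the atoms N8, N7, C9, C4 and N3 already form an open chain, and N3-N8 joins its two ends. The ring drawn on the right has five members. The formal charges of the left side are gone on the right. Also worth writing down: C4 keeps its hydrogen, C9 keeps its methyl group, and N3 keeps its aryl group. N7 stays bonded to C9 and to N8.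

A note for the bond orders below: the charges are IAO charges and the bond orders are of Wiberg's kind, in the IAO basis. In those terms, the order of C4-C9 goes up, while the orders of N3-C4 and N7-N8 go down.

Questions to carry along. Where on the path does the transition state lie? How high is the barrier? In how many stages do the bonds change? How far has N3-N8 come at each place I stop?

Now the energies: the level is B3LYP-D3(BJ)/def2-SVP in the gas phase and the energies are given in electronic energy, unless something else is named; a barrier is counted from the minimum at the reactant end of the path.

Take the location of the saddle point. The transition state lies at 28% of the stretch of the path in which the bonds change. Judged by how far the bond changes have come, the transition state is early.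

What to look at on the path here is the gap between N3 and N8, the two atoms of the new bond. At 28% of the stretch of the path in which the bonds change the electronic energy at B3LYP-D3(BJ)/def2-SVP in the gas phase is 6.6 kcal/mol above the minimum at the reactant end of the path, with N3-N8 at 2.30 Å (bond order 0.29).

For the height, the path has a barrier in electronic energy above the minimum at the reactant end of the path at B3LYP-D3(BJ)/def2-SVP in the gas phase that comes to 6.6 kcal/mol. Right beside it stands a barrier in electronic energy above the minimum at the reactant end of the path at ωB97M-V/def2-TZVP//B3LYP-D3(BJ)/def2-SVP in the gas phase that comes to 8.9 kcal/mol.

Now the stages. Along the path the bonds change in one stage.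

Next I follow the new bond along the stretch. N3-N8 is half changed at 63% of the stretch of the path in which the bonds change.

The next stop is for the same pair of atoms, N3 and N8, with their distance and bond order. At 76% of the stretch of the path in which the bonds change the electronic energy at B3LYP-D3(BJ)/def2-SVP in the gas phase is 0.7 kcal/mol below the minimum at the reactant end of the path, with N3-N8 at 1.72 Å (bond order 0.83). At 76% of that stretch the path is not yet at its end: the energy there lies 20.3 kcal/mol above the minimum at the product end of the path. The step has a -21.0 kcal/mol reaction energy in electronic energy between the minima at the two ends of the path at B3LYP-D3(BJ)/def2-SVP in the gas phase.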